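The forecaster saw the drawn structures, the bonds that change, the level, the medium and what was asked, and it saw no number from the calculation. No energy, length, charge or orbital value reached it. The step in front of it was this one: `C[CH:8]=[N+:7]=[N-:1].CCOC(=O)[CH:4]=[C:2](C)C>>CCOC(=O)[C@H:4]1[C@H:8](C)[N:7]=[N:1][C:2]1(C)C`. As drawn, from left to right, this step is a 1,3-dipolar cycloaddition of a diazo compound to an alkene. Partner A is `C[CH:8]=[N+:7]=[N-:1]`, which bears N1, N7 and C8, and partner B is `CCOC(=O)[CH:4]=[C:2](C)C`, which bears C2 and C4.

Anyone can read the drawing. C2 carries two methyl groups, C4 carries the ester group and C8 carries one methyl group. Two bonds form, C8-C4 and N1-C2, so a five-membered ring closes with N1 and N7 inside it. C4-C2 drops to a single bond, C8-N7 drops to a single bond, and in the product N7 and N1 stand joined by a double bond.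

The forecaster reasoned that attaching N1 to a carbon with two methyl groups should be costly. It argued that the ester should leave C2 the carbon most eager for a nucleophile, and it judged the pairing of C8 with C4 to be a less favourable electronic match. It expected both effects to raise the barrier. It also reasoned that a trisubstituted alkene should react more slowly because substituents must move out of plane as the carbons pyramidalize. From this it guessed a figure for the enthalpy barrier above the complex of the two partners.

The forecaster expected the two new bonds to differ at the transition state. It expected C8-C4 to be further advanced, and it expected N1-C2 to lag and stay long at the substituted carbon. The forecaster pictured both bonds still well short of finished and the alkene carbons noticeably pyramidalized, and it concluded that the transition state would be central.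

Now to the calculation, beginning with the geometry of the saddle point. The optimised structure has C8-C4 measuring 2.27 Å at the transition state. The forecast of 2.20 Å for C8-C4 is 0.07 Å shorter than the calculated value and counts as a hit. The other new bond comes next, with N1-C2 measuring 2.17 Å. The forecast of 2.50 Å for N1-C2 is 0.33 Å longer than the calculated value. On these lengths, the guess that C8-C4 would be further advanced and N1-C2 would lag does not hold. For a yardstick, the finished ring has C8-C4 measuring 1.53 Å at the product end of the path and N1-C2 measuring 1.50 Å.

Energies come in at this point. The setting, unless another is named: enthalpy, PBE0-D3(BJ)/def2-TZVP//B3LYP-D3(BJ)/def2-SVP, the gas phase, with a barrier measured from the complex of the two partners. Before the height of the climb, a look at the orbitals of the two partners. Partner A has the HOMO of partner A at -5.7 eV at B3LYP-D3(BJ)/def2-SVP and the LUMO of partner A at -1.2 eV at B3LYP-D3(BJ)/def2-SVP. Partner B has the HOMO of partner B at -7.1 eV at B3LYP-D3(BJ)/def2-SVP and the LUMO of partner B at -1.1 eV at B3LYP-D3(BJ)/def2-SVP. Which pairing of filled and empty orbital stands closer? The gap from the HOMO of partner A to the LUMO of partner B at B3LYP-D3(BJ)/def2-SVP, 4.6 eV, is smaller than the gap from the HOMO of partner B to the LUMO of partner A at B3LYP-D3(BJ)/def2-SVP, 5.9 eV.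

What does it take to bend the two partners into their saddle-point shapes, and what comes back from their contact? The 20.3 kcal/mol of electronic energy to distort partner A, the 8.3 kcal/mol of electronic energy to distort partner B and the electronic interaction energy of -19.7 kcal/mol between them add up to the barrier of 8.9 kcal/mol in electronic energy above the separated molecules at B3LYP-D3(BJ)/def2-SVP in the gas phase. For the climb from the complex, the calculation arrives at a barrier of 15.2 kcal/mol at PBE0-D3(BJ)/def2-TZVP//B3LYP-D3(BJ)/def2-SVP in the gas phase, in enthalpy, above the complex of the two partners. The blind forecast of 21.0 kcal/mol for the barrier in enthalpy above the complex of the two partners at PBE0-D3(BJ)/def2-TZVP//B3LYP-D3(BJ)/def2-SVP in the gas phase lies 5.8 kcal/mol over the calculated value. Past the saddle point the path runs on to the closed ring, with a -32.6 kcal/mol reaction energy at PBE0-D3(BJ)/def2-TZVP//B3LYP-D3(BJ)/def2-SVP in the gas phase, in enthalpy, between the minima at the two ends of the path.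

That leaves the look of the saddle point itself. Charges are IAO charges and bond orders are Wiberg bond orders in the IAO basis, at B3LYP-D3(BJ)/def2-SVP. Along the path the bonds change in one stage, and along the path N1-C2 and C8-C4 change together. Charge has moved between the molecules by this stage: partner A has given up 0.12 e of charge at the transition state, and partner B has taken up 0.12 e of charge at the transition state. On the new bonds, the bond order of C8-C4 at the transition state, 0.31, and that of N1-C2, 0.34, are about the same. The three bonds present from the start carry a bond order of 1.30 for C8-N7 at the transition state, a bond order of 1.44 for C4-C2 and a bond order of 2.23 for N7-N1. As for how far the new bonds have come, C8-C4 stands at 32% of its change in bond order, and N1-C2 stands at 35% of its change in bond order. On average the two forming bonds stand at 33% of their change in bond order. The blind forecast that the transition state would be central does not hold: the saddle point is early.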